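A: The bonds to make and break in `C[C@@H](O)[C@H]1C(=O)N2C(C(=O)O)=C(S[C@H]3C[C@H](Cc4ccc(CN)cc4)[N@+:1]([CH2:8][CH:5]=[CH2:7])([O-:9])C3)[C@H](C)[C@H]12>>[C@@H]1([C@H](O)C)[C@H]2[C@H](C(S[C@@H]3C[N:1]([C@H](C3)Cc3ccc(CN)cc3)[O:9][CH2:7][CH:5]=[CH2:8])=C(N2C1=O)C(O)=O)C` are C7-O9, which forms, and C8-N1, which breaks.

B: And the allyl unit between them?

A: C5-C8 turns into a double bond and C7-C5 becomes single. The drawing shows a [2,3]-sigmatropic shift of an N-allyl amine oxide.

B: What sits on the reacting atoms and next to them?

A: N1 carries a formal positive charge and O9 a formal negative charge. N1 also bears two ring carbons, and one of these holds a benzyl group with an aminomethyl substituent in the para position. C8 is a methylene carbon, C5 a methine carbon and C7 a terminal methylene carbon. A sulfur atom on the same ring links it to a bicyclic lactam that carries a carboxylic acid.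

B: How long are the forming and the breaking bond at the transition state?

A: The optimised structure has a C7-O9 separation of 1.97 Å and C8-N1 at 1.99 Å at the saddle point.

B: And in the reactant and the product?

A: The reactant has C8-N1 at 1.50 Å at the start of the path, and the product has C7-O9 at 1.43 Å at the end of the path.

B: What are the bond orders at the saddle point?

A: Here, Wiberg bond orders were computed with GFN2-xTB. The computed structure has a bond order of 0.41 for C7-O9 in the transition structure and a bond order of 0.38 for C8-N1. Across the allyl unit it has a bond order of 1.46 for C5-C8 and a bond order of 1.45 for C7-C5.

B: Then how high is the barrier?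

A: The origin of both geometries and energies is OrbMol v2, which is a neural network potential. For the energies, counting starts at the minimum on the reactant side, with gas-phase electronic energy, where nothing else is named. The computation yields a barrier that comes to 25.7 kcal/mol. The barrier is that of one starting conformer.

B: And the reaction energy?

A: The step comes out with a -7.3 kcal/mol reaction energy between the minima at either end. The potential mimics ωB97M-V/def2-TZVPD. A fit to DFT on like steps lowered the energy of the saddle point by three tenths of a kcal/mol.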